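The forecaster thought at once of the benzene ring and what the step would do to it. The step as drawn is `CC(=O)OC[c:6]1[c:10]([O:8][CH2:3][CH:1]=[CH2:13])[cH:4][cH:5][cH:12][cH:2]1>>CC(=O)OC[C:6]1=[CH:2][CH:12]=[CH:5][C@@H:4]([CH2:13][CH:1]=[CH2:3])[C:10]1=[O:8]`. The step drawn here, read from left to right, is a Claisen-type [3,3]-sigmatropic rearrangement of an allyl vinyl or allyl aryl ether, sulfide or amine.

On the left, a benzene ring of C6, C10, C4, C5, C12 and C2 bears an oxygen, O8, on C10. O8 carries an allyl chain of C3, C1 and C13, with its double bond between C1 and C13. An acetoxymethyl group stands on C6, and C4 bears a hydrogen. On the right, the allyl chain hangs on C4 by its other end, C13, and its double bond lies between C3 and C1. C10 is now a ketone carbon, C4 is a saturated carbon, and the ring is a dienone. One bond forms, C4-C13, and one breaks, O8-C3. In the same step C10-O8 rises to a double bond, C3-C1 rises to a double bond, and C1-C13 drops to a single bond. In the ring C5-C12 and C2-C6 each rise to a double bond, while C4-C5, C4-C10, C10-C6 and C12-C2 each drop to a single bond.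

The forecaster reasoned that losing the benzene ring would make this step costly. It expected a barrier above that of an open-chain allyl vinyl ether. The forecaster thought the acetoxymethyl group on C6 would matter little to the barrier, since that group would leave C4 open and would not conjugate strongly with the ring. The forecaster argued that O8 would feed electrons into the ring and add slightly to the cost. The forecaster guessed a figure for the barrier on these points. The two bonds should change fairly evenly because the allyl chain would carry no polar groups. O8-C3 should be stretched a good deal at the saddle point, and C4-C13 should still be long. The forecaster pictured a transition state neither early nor late but central.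

Now the calculation. The path runs in one stage, through a saddle point with a single imaginary frequency of 360i cm-1. There the six atoms C4, C10, O8, C3, C1 and C13 lie roughly as in the chair form of cyclohexane.

The bond that has to go comes next, and the computed values are O8-C3 at 1.44 Å at the reactant end of the path and O8-C3 at 2.15 Å at the transition state. The forecast of 1.95 Å for O8-C3 is 0.20 Å shorter than the calculated value.

For the new bond, the optimised structures set C4-C13 at 1.58 Å at the product end of the path against C4-C13 at 2.23 Å at the transition state. The forecast of 2.25 Å for C4-C13 is 0.02 Å longer than the calculated value and counts as a hit.

What does the step cost? Barriers are counted from the reactant at its lowest located minimum; unless something else is named they are given in electronic energy, in the gas phase, at PBE0-D3(BJ)/def2-SVP//B3LYP-D3(BJ)/def2-SVP. For the balance of the whole step, the calculation gives a reaction energy of 9.1 kcal/mol in electronic energy between the separate, relaxed molecules of the two sides at PBE0-D3(BJ)/def2-SVP//B3LYP-D3(BJ)/def2-SVP in the gas phase. The climb comes out as a 34.8 kcal/mol barrier in electronic energy above the reactant at its lowest located minimum at PBE0-D3(BJ)/def2-SVP//B3LYP-D3(BJ)/def2-SVP in the gas phase. The blind forecast of 31.0 kcal/mol for the barrier in electronic energy above the reactant at its lowest located minimum at PBE0-D3(BJ)/def2-SVP//B3LYP-D3(BJ)/def2-SVP in the gas phase lies 3.8 kcal/mol under the calculated value.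

How far has each bond come at the top of that climb? The charges are IAO charges and the bond orders are of Wiberg's kind, in the IAO basis, at B3LYP-D3(BJ)/def2-SVP. Around the oxygen the calculation has an O8-C3 bond order of 0.28 at the transition state, beside a C10-O8 bond order of 1.45. The allyl chain shows a C3-C1 bond order of 1.52 and a C1-C13 bond order of 1.43. The new bond stands at a C4-C13 bond order of 0.36. The ring carries a C4-C10 bond order of 1.18, a C10-C6 bond order of 1.16 and a C4-C5 bond order of 1.27. Its opposite side has a C5-C12 bond order of 1.57 and a C12-C2 bond order of 1.28.

The charges on the two ends of the breaking bond belong here too. The oxygen has -0.37 e on O8 at the reactant end of the path, set beside -0.46 e on O8 at the transition state. The allyl carbon bound to it has -0.04 e on C3 at the reactant end of the path, set beside -0.15 e on C3 at the transition state.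

Now the two bonds that matter for the position of the saddle point. O8-C3 has made 70% of its change in bond order, and C4-C13 has made 39% of its change in bond order. The two forming and breaking bonds have made 54% of their change in bond order on average, with a synchronicity of 0.71 at the transition state. At the transition state, O8-C3 is further along than C4-C13. The two bonds have changed less evenly than the forecaster expected. The blind forecast that the transition state would be central holds: the saddle point is central.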